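`C[Si](C)(C)[N:2]=[N+:3]=[N-:7].COC[CH:9]=[CH2:4]>>COC[C@H:9]1[N:7]=[N:3][N:2]([Si](C)(C)C)[CH2:4]1`

`C[Si](C)(C)[N:2]=[N+:3]=[N-:7].CC(=O)N[CH:9]=[CH2:4]>>CC(=O)N[C@H:9]1[N:7]=[N:3][N:2]([Si](C)(C)C)[CH2:4]1`

Each of the two reactions drawn here, read from left to right, is a 1,3-dipolar cycloaddition of an azide to an alkene.

Both members share the same azide, trimethylsilyl azide: a chain of three nitrogen atoms, N2, N3 and N7, with the silicon of the trimethylsilyl group bonded to the terminal atom N2. As drawn, N3 carries the formal positive charge and N7 the formal negative charge. Both alkenes have a methylene end, C4, double-bonded to C9, a carbon bearing one hydrogen and one substituent. In both members two bonds form: N2-C4 joins the silylated nitrogen to the methylene end, and N7-C9 joins the other terminal nitrogen to the substituted alkene carbon. N2-N3 drops to a single bond, and C4-C9 drops to a single bond. The one group that is changed is the substituent on C9. In the methoxymethyl member it is a methylene carbon carrying a methoxy group; in the acetamido member it is an acetyl-bearing nitrogen, itself bonded to C9. The group stands directly on a reacting atom, C9, one end of the new bond N7-C9. Each product is a triazoline, a five-membered ring of N2, N3, N7, C9 and C4, with a double bond between N3 and N7, the trimethylsilyl group on N2 and the varied group on C9.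

Both members' barriers are counted from the separated molecules; gaps of 1.0 kcal/mol or less are left uncalled; the barriers are given in electronic energy, all of them at B3LYP-D3(BJ)/def2-SVP; both media use one set of geometries, optimised in the gas phase. In the gas phase, the methoxymethyl member has a barrier of 16.6 kcal/mol and the acetamido member one of 17.3 kcal/mol: 0.7 kcal/mol apart, and so too close to call. For the methoxymethyl member the barrier in a conductor-like polarizable continuum model of toluene is 17.3 kcal/mol, for the acetamido member it is 19.2 kcal/mol, a gap of 1.9 kcal/mol with the methoxymethyl member as the lower. Set against the gas phase, the conductor-like model of toluene moves the methoxymethyl member's barrier by +0.7 kcal/mol and the acetamido member's by +1.9 kcal/mol: the gap (the acetamido member's barrier less the methoxymethyl member's) goes from +0.7 kcal/mol to +1.9 kcal/mol and so moves by 1.2 kcal/mol. Taking the counted pairs of the class together, 490 pairs of 505 reactions, the sizes of the moves have these medians: 0.8 kcal/mol for a barrier, 0.3 kcal/mol for a gap; for eight of ten gaps the move is 0.6 kcal/mol or less; the order that is called in the gas phase, in 278 pairs, stands in the conductor-like model of toluene in 253, is turned round in none and is too close to call in 25; this pair is one of those counted. When a further pair of the class is taken up, the gap in the gas phase carries over to the conductor-like model of toluene as it is, within 0.6 kcal/mol in eight cases of ten; against a gap's 0.3 kcal/mol, a barrier's own median move is 0.8 kcal/mol: twice as much or more; the 0.6 kcal/mol comes from the spread of the gaps' moves and says nothing of the error of the continuum model. This pair's gap moves by 1.2 kcal/mol, beyond the allowance of 0.6 kcal/mol; in the gas phase the two are too close to call; in the conductor-like model of toluene the methoxymethyl member has the lower barrier.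

How often such an estimate holds was counted on some computed cases of the class; for further cases it may hold less often.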